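`[C@H]1(N([C@H]2Cc3c(CC2)c([c:7]([s:2]3)[NH:5][C:6](=[O:3])[CH:4](CC)CC)C#N)C)CCCc2c1cccc2`

Start with what sits on the ends of the C6-N5 bond. C6 carries the carbonyl oxygen O3 and C4, a methine carbon that holds two ethyl groups. N5 carries H5 and C7, and C7 is a carbon of a thiophene ring, bonded to the ring sulfur S2 and to a ring carbon bearing a cyano group. Farther out, the thiophene is fused to a saturated carbocycle, and this ring holds a tertiary amine with a methyl group and a tetrahydronaphthyl group. Here is the whole molecule.

`[C@H]1(N([C@H]2Cc3c(CC2)c([c:7]([s:2]3)[NH:5][C:6](=[O:3])[CH:4](CC)CC)C#N)C)CCCc2c1cccc2`

A neural network potential named OrbMol v2 supplied the coordinates and energies. Keep your eye on the groups around the amide as you read on. No bond forms or breaks: this is a turn around the carbon-nitrogen bond of an N-aryl amide. Which group faces O3 at each end of the path? In the first minimum C7 stands on the side of O3, and in the second minimum H5 does. How far do H5 and C7 travel on the way? The dihedral angle O3-C6-N5-H5 reads 63° in the transition state, against about 180° in the first minimum and about 0° in the second minimum. The torsion O3-C6-N5-C7 runs from about 0° in the first minimum to -61° in the transition structure and to about -170° in the second minimum. At the transition state C7 and H5 straddle the carbonyl plane and lean toward O3. Does N5 keep its bonds in a single plane throughout? At the transition state the total of the bond angles around N5 comes to about 335°; it is 360° in the first minimum and 359° in the second minimum. And does the turning bond itself stretch? C6-N5 goes from 1.37 Å through 1.48 Å at the saddle point to 1.39 Å. What happens to the other bonds on C6? C6-C4 goes from 1.52 Å in the first minimum to 1.50 Å at the transition state and to 1.52 Å in the second minimum. C6-O3 is 1.20 Å in the transition structure, against 1.22 Å in the first minimum and 1.21 Å in the second minimum. Does the thiophene ring hold its place against the amide? A turn about N5-C7 comes with the motion. In the first minimum the twist about N5-C7 (zero when flat) is about 0°, at the saddle point about 75°, in the second minimum about 80°. OrbMol v2 mimics ωB97M-V with def2-TZVPD. What does the whole journey cost you? Values are gas-phase electronic energy, measured from the first minimum. The climb takes a barrier of 18.2 kcal/mol. The path began from a single starting conformer. The step ends 4.5 kcal/mol above its start. A return barrier of 13.7 kcal/mol stands at that end. Only one of the two ways over the top was computed.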